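The fused pair of rings, a five-membered ether ring on a six-membered enone ring, stays untouched on both sides of the step, and the ester and benzene ring attached to it stay with it. You asked what this copper complex does to the iodine on that benzene ring, para to the ester, and here is the step: `O=C1C=C[C@]2(OC(=O)c3cc[c:2]([I:3])cc3)CCO[C@@H]2C1.[Cu:4]<-1(<-[n]2c(cccc2)-c2cccc[n]21)[N:1]1CCCC1=O>>[Cu:4]<-1([c:2]2ccc(cc2)C(=O)O[C@@]23[C@@H](CC(C=C2)=O)OCC3)(<-[n]2c(-c3cccc[n]13)cccc2)([I:3])[N:1]1C(CCC1)=O`.

As drawn, the step is an oxidative addition of an aryl halide to a neutral copper complex. In the starting complex Cu4 carries bipyridine and a deprotonated pyrrolidinone. That five-membered lactam ring holds N1 beside its carbonyl. The source of the coordinates and energies is OrbMol v2, which is a neural network potential. At the start the two drawn molecules lie together as a single complex. At the start the aryl halide lies beside the complex and is not bound to Cu4, so the barrier holds its whole approach. As drawn, Cu4-C2 and Cu4-I3 form, and C2-I3 breaks. The complex was taken as a singlet throughout.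

The forecaster was given the structures, the type of step, the method and a remark on the start, but no number. The forecaster began with the copper centre and judged it pushed by the neutral bipyridine chelate and by the anionic amidate nitrogen N1, a better donor than halide. It still judged the step costly for copper, with its d electrons tightly held, and it looked for a substantial barrier. The para ester, it reasoned, withdrew electrons from the ring, lowered the carbon-iodine antibonding orbital and helped carry charge at C2, trimming the barrier a little, while the bicyclic enone stayed a remote spectator. It reasoned that the attractions in the stacked start gave the saddle point no extra credit, and that the gas phase offered no support to a polar, three-centre saddle point. It pictured the product with a weak bond from Cu4 to I3, where the new bonds did not fully repay the broken C2-I3 bond and the promotion cost, leaving the end above the start. From an end above the start it expected a fairly late saddle point, with the bond from Cu4 to C2 almost formed and C2-I3 well stretched.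

Now to what the calculation found. OrbMol v2 aims to copy ωB97M-V/def2-TZVPD; a small network trained at this level on similar steps corrected the electronic energies. Zero-point energy is left out of the electronic energies. Barriers count from the first minimum, in gas-phase electronic energy, unless noted. The step has a barrier that comes to 24.3 kcal/mol in electronic energy. The barrier starts from one arrangement and conformer of the partners, and a lower one may exist. On the barrier in electronic energy the forecaster gave 27.0 kcal/mol, which is 2.7 kcal/mol too high. The step ends 19.3 kcal/mol above its start in electronic energy. The guess for end minus start in electronic energy, 9.0 kcal/mol, turned out 10.3 kcal/mol too low. The product form sits behind a return barrier of 5.0 kcal/mol in electronic energy. The same saddle point carries a free energy barrier of 23.2 kcal/mol at 298 K and one atmosphere (Grimme's treatment of low modes). The free energy of the step at 298 K comes to 16.8 kcal/mol. The thermal terms come from the uncorrected potential.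

Take the bond being cut first. In the reactant form C2-I3 is 2.09 Å, at the transition state 2.44 Å, in the product form 3.04 Å. For C2-I3 in the transition structure the guess came to 2.40 Å, 0.04 Å too short. Then look at the metal. Cu4-C2 runs from 2.04 Å at the saddle point to 1.90 Å in the product form. The guess for Cu4-C2 at the transition state, 2.01 Å, came out 0.03 Å too short. At the saddle point Cu4-I3 is 2.52 Å, in the product form 2.49 Å. At the saddle point the angle C2-Cu4-I3 is 63°, in the product form 87°. At the saddle point Cu4-N1 is 1.96 Å, in the product form 1.89 Å. The angle N1-Cu4-C2 runs from 90° in the transition structure to 84° in the product form. Only this one step of the cycle was computed. One nitrogen of the chelating ligand is held only loosely by copper once this step has ended.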